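`C[B:7](C)[CH2:3]/[CH:4]=[CH:2]\C(F)(F)F`

I start with what sits where. B7 is a boron atom with two methyl groups, and it is bonded to C3. C3 is a methylene end. It is joined to C4, and C4 holds a double bond to C2. C2 carries the trifluoromethyl group and one hydrogen. The boron sits at one end of a three-carbon chain and the trifluoromethyl group sits at the other. Here is the step: `C[B:7](C)[CH2:3]/[CH:4]=[CH:2]\C(F)(F)F>>C[B:7](C)[C@@H:2](C(F)(F)F)[CH:4]=[CH2:3]`. As drawn, from left to right, this step is a 1,3-borotropic shift of an allylboron compound.

I read the bonds next. B7-C2 forms. B7-C3 breaks. C3-C4 rises to a double bond. C4-C2 drops to a single bond. Boron has three carbons on it in both structures. C4 stays bonded to both C3 and C2. In the drawn product C2 holds the boron, the trifluoromethyl group and C4, and C3 is a terminal methylene.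

Now the expectations from the structures alone. The forecaster reasoned that the empty orbital on boron would let it reach the alkene as it slid along. It concluded that there would be no intermediate and that the path would run in one stage. The forecaster argued that the trifluoromethyl group would weaken the new bond to C2. It concluded that the product would lie above the reactant. It inferred that the transition state would be late. The forecaster thought that B7-C3 would have to loosen before boron could lean over to C2. It expected B7-C3 to change before B7-C2. The forecaster assumed that the same group would push up the saddle as well. It then guessed a number for the barrier.

Now I go to the calculation. Unless something else is named, an energy here is an electronic energy at B3LYP-D3(BJ)/def2-SVP in the gas phase, and a barrier is counted from the minimum at the reactant end of the path. Bond orders are Wiberg bond orders in the IAO basis and charges are IAO charges.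

I look at B7 and its two carbons. At 50% of the stretch of the path in which the bonds change the electronic energy at B3LYP-D3(BJ)/def2-SVP in the gas phase is 18.1 kcal/mol above the minimum at the reactant end of the path, with B7-C2 at 2.04 Å (bond order 0.43), B7-C3 at 1.73 Å (0.68).

Where does the transition state lie? The transition state comes at 52% of the stretch of the path in which the bonds change. As to its place on the path, the blind forecast that the transition state would be late does not hold: judged by how far the bond changes have come, the transition state is central.

How high is the climb? The calculation gives an 18.2 kcal/mol barrier in electronic energy above the minimum at the reactant end of the path at B3LYP-D3(BJ)/def2-SVP in the gas phase. Beside it stands a 16.5 kcal/mol barrier in electronic energy above the minimum at the reactant end of the path at ωB97M-V/def2-TZVP//B3LYP-D3(BJ)/def2-SVP in the gas phase. The blind forecast of 17.0 kcal/mol for the barrier in electronic energy above the minimum at the reactant end of the path at B3LYP-D3(BJ)/def2-SVP in the gas phase lies 1.2 kcal/mol under the calculated value and counts as a hit.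

Do B7-C2 and B7-C3 change together or one after the other? The blind forecast that B7-C3 would change before B7-C2 along the path has the numbers leaning against it: they put B7-C2 ahead, though not by enough on every measure for a firm call.

How many stages does the path have? The forecast that the path would run in one stage holds: along the path the bonds change in one stage.

I go on along the path and look at B7-C2 and B7-C3 once more. At 100% of the stretch of the path in which the bonds change the electronic energy at B3LYP-D3(BJ)/def2-SVP in the gas phase is 4.2 kcal/mol above the minimum at the reactant end of the path, with B7-C2 at 1.60 Å (bond order 0.90), B7-C3 at 2.60 Å (0.12).

At 100% of that stretch the path is not yet at its end: the energy there lies 4.4 kcal/mol above the minimum at the product end of the path. The step has a -0.2 kcal/mol reaction energy in electronic energy between the minima at the two ends of the path at B3LYP-D3(BJ)/def2-SVP in the gas phase.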